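In `c1cncc([C:9]([CH:2]=[C:7]=[O:1])=[O:5])c1.C[C:8](C(F)(F)F)=[O:10]>>C[C@:8]1(C(F)(F)F)[O:5][C:9](c2cccnc2)=[CH:2][C:7](=[O:1])[O:10]1` the left-hand molecule, `[O:1]=[C:7]=[CH:2][C:9](=[O:5])c1cccnc1`, carries a pyridine ring on the carbonyl carbon C9, whose oxygen is O5. Next to C9 stands the methine carbon C2, and C2 is double-bonded to the ketene carbon C7, which also holds O1. The right-hand molecule, `C[C:8](=[O:10])C(F)(F)F`, is a ketone: its carbonyl carbon C8 bears a methyl group and a trifluoromethyl group, and its oxygen is O10. The chain O5, C9, C2, C7 supplies four atoms, and C8 with O10 supplies two. The drawn product, `C[C@@]1(C(F)(F)F)OC(=O)C=C(c2cccnc2)O1`, holds a six-membered ring with two oxygen atoms in it, a pyridine ring outside it and a stereocentre bearing the methyl and trifluoromethyl groups. As drawn, from left to right, this step is a [4+2] cycloaddition of an alpha-oxoketene with a carbonyl compound to a 1,3-dioxin-4-one.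

Two bonds form, O5-C8 and C7-O10. C9-C2 rises to a double bond. O5-C9 drops to a single bond, C2-C7 drops to a single bond, and C8-O10 drops to a single bond. In the product C7 is bonded to O1, O10 and C2, and C8 to O5, O10, the methyl group and the trifluoromethyl group. What the drawing leaves open is the place of the transition state on the path and the sequence of the two new bonds.

What follows is electronic energy at B3LYP-D3(BJ)/def2-SVP in the gas phase wherever nothing else is named, with each barrier counted from the complex of the two partners. The bond orders are of Wiberg's kind, in the IAO basis and the charges are IAO charges. The atoms to watch are O5 with C8, and C7 with O10. In the calculation, at 2% of the stretch of the path in which the bonds change the electronic energy at B3LYP-D3(BJ)/def2-SVP in the gas phase is 2.8 kcal/mol above the complex of the two partners, with O5-C8 at 2.34 Å (bond order 0.08), C7-O10 at 2.46 Å (0.05).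

Where on the path does the transition state lie? The transition state comes at 45% of the stretch of the path in which the bonds change. Judged by how far the bond changes have come, the transition state is early. Which of the two new bonds, O5-C8 or C7-O10, has come further at that point? At the transition state, O5-C8 and C7-O10 are about equally far along. The same four atoms, O5, C8, C7 and O10, are the ones to read there: in the calculation, at 45% of the stretch of the path in which the bonds change the electronic energy at B3LYP-D3(BJ)/def2-SVP in the gas phase is 5.2 kcal/mol above the complex of the two partners, with O5-C8 at 2.05 Å (bond order 0.24), C7-O10 at 2.05 Å (0.23). At 45% of that stretch the path is not yet at its end: the energy there lies 28.7 kcal/mol above the minimum at the product end of the path. The step has a -23.5 kcal/mol reaction energy in electronic energy between the minima at the two ends of the path at B3LYP-D3(BJ)/def2-SVP in the gas phase.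

How high is the climb to the transition state? The calculation puts it as a barrier in electronic energy above the complex of the two partners at B3LYP-D3(BJ)/def2-SVP in the gas phase that comes to 5.2 kcal/mol. Beside it stands a barrier in electronic energy above the complex of the two partners at ωB97M-V/def2-TZVP//B3LYP-D3(BJ)/def2-SVP in the gas phase that comes to 8.9 kcal/mol. Along the path the bonds change in one stage. Do O5-C8 and C7-O10 change in unison along the path, or one after the other? Along the path O5-C8 and C7-O10 change together.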